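Which bonds change in the step `O=[c:2]1[o:1][c:7](-c2ccc(-c3ccco3)cc2)[n:9][s:8]1>>O=[C:2]=[O:1].c1coc(-c2ccc([C:7]#[N+:9][S-:8])cc2)c1`, and what can be said of its barrier?

C7 carries a benzene ring, and the para position of that benzene ring carries a furan ring, joined through the furan carbon next to the furan oxygen. C2 carries an exocyclic carbonyl oxygen. O1 stands between C2 and C7, and S8 stands between C2 and N9.

The step drawn here, read from left to right, is a loss of carbon dioxide from a 1,3,4-oxathiazol-2-one to a nitrile sulfide.

The reactant `O=[c:2]1[o:1][c:7](-c2ccc(-c3ccco3)cc2)[n:9][s:8]1` is a neutral five-membered heterocycle whose ring runs C2, O1, C7, N9, S8 and back to C2, with oxygen, nitrogen and sulfur as its three heteroatoms. None of the five ring atoms bears a hydrogen. The benzene and furan rings stand outside this ring, on C7, and they are the same on both sides of the equation as drawn.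

Two bonds break, C7-O1 and S8-C2, and these two bonds share no atom. Both lie in the five-membered ring, and cutting them divides it into two fragments. One fragment holds C2, O1 and the carbonyl oxygen; the other holds C7, N9, S8 and the aryl group. No bond forms between atoms that were apart in the reactant.

In the first fragment, `O=[C:2]=[O:1]`, C2-O1 rises to a double bond, and C2 now bears two oxygens and nothing else. In the second fragment, `[S-:8][N+:9]#[C:7]c1ccc(-c2ccco2)cc1`, C7 and N9 are joined by a triple bond, and C7 bears the aryl group on its other side. N9 keeps S8 as its neighbour and carries a formal positive charge, while S8 is now terminal and carries a formal negative charge.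

Electronic energies in the gas phase, barriers from the reactant at its lowest located minimum; both levels on geometries from B3LYP-D3(BJ)/def2-SVP.

The barrier of this step: 33.7 kcal/mol at B3LYP/def2-SVP; 33.5 kcal/mol at B3LYP-D3(BJ)/def2-SVP; the move, -0.2 kcal/mol.

Among the 170 steps of its class computed alike the median move is -0.2 kcal/mol; between -0.4 kcal/mol and -0.1 kcal/mol lie eight of ten: this step lies inside that span.

A small median move, -0.2 kcal/mol: what counts on a next step of this class computed alike is the allowance, 0.2 kcal/mol around the barrier at B3LYP/def2-SVP with the median added: it held in eight of ten or more of these steps.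

For this step the sum is 33.5 kcal/mol and the barrier at B3LYP-D3(BJ)/def2-SVP 33.5 kcal/mol: 0.0 kcal/mol apart, within the allowance; with nothing added the two barriers lie 0.2 kcal/mol apart; this step is one of the 170 steps counted. With the geometries unchanged, a better level, ωB97M-V/def2-TZVP, gives this step a barrier of 41.3 kcal/mol.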